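Take the groups on the reacting atoms in `CC[CH2:1][C:4](C)(C)[Se@:8](C)=[O:3]>>CC[CH:1]=[C:4](C)C.C[Se:8][OH:3]`. C4 carries two methyl groups and the selenium Se8, and Se8 carries a methyl group and the oxygen O3. Next door, C1 carries an ethyl group and two hydrogens, one of them H1. Reading across the arrow, the oxygen O3 picks up H1, and H1-O3 is the one bond that forms. Two bonds break: H1-C1 and C4-Se8. C1-C4 rises to a double bond, Se8-O3 drops to a single bond, and the selenium leaves with its methyl group and with O3, which now carries the former H1. The step drawn here, read from left to right, is a selenoxide syn elimination.

Anyone planning around a step like this wants to know what it costs to reach the saddle point, and a barrier in a paper always belongs to some level. The saddle point and the minima on both sides were optimised at B3LYP-D3(BJ)/def2-SVP, and every other level here is a single point on those same structures. How far does each of those levels move the number away from the one that found the structures? How high is the barrier at each of them? And what does the whole step come to in energy? Here the level is B3LYP-D3(BJ)/def2-SVP in the gas phase, energies are told in electronic energy and a barrier is measured from the reactant at its lowest located minimum, save where something else is named.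

Two of the other levels use the same basis set as the optimisation, and they make a natural start. Set against B3LYP-D3(BJ)/def2-SVP, PBE0-D3(BJ)/def2-SVP//B3LYP-D3(BJ)/def2-SVP raises the barrier, counted from the reactant at its lowest located minimum, by 2.0 kcal/mol; both barriers are in electronic energy in the gas phase. For the second of the pair, set against B3LYP-D3(BJ)/def2-SVP, ωB97X-D/def2-SVP//B3LYP-D3(BJ)/def2-SVP raises the barrier, counted from the reactant at its lowest located minimum, by 5.6 kcal/mol; both barriers are in electronic energy in the gas phase. The remaining two differ from the optimisation in basis set as well as in method. Set against B3LYP-D3(BJ)/def2-SVP, ωB97M-V/def2-TZVP//B3LYP-D3(BJ)/def2-SVP raises the barrier, counted from the reactant at its lowest located minimum, by 8.1 kcal/mol; both barriers are in electronic energy in the gas phase. The last shift to read is this one: set against B3LYP-D3(BJ)/def2-SVP, M06-2X/6-31G(d)//B3LYP-D3(BJ)/def2-SVP raises the barrier, counted from the reactant at its lowest located minimum, by 6.9 kcal/mol; both barriers are in electronic energy in the gas phase.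

Now for the barriers themselves, starting from the level that found the structures and keeping the same order. The saddle point of this elimination stands at a barrier of 17.0 kcal/mol at B3LYP-D3(BJ)/def2-SVP in the gas phase, in electronic energy, above the reactant at its lowest located minimum. The first single point has a barrier of 19.0 kcal/mol at PBE0-D3(BJ)/def2-SVP//B3LYP-D3(BJ)/def2-SVP in the gas phase, in electronic energy, above the reactant at its lowest located minimum. The second comes out with a barrier of 22.6 kcal/mol at ωB97X-D/def2-SVP//B3LYP-D3(BJ)/def2-SVP in the gas phase, in electronic energy, above the reactant at its lowest located minimum. The third has the step facing a barrier of 25.1 kcal/mol at ωB97M-V/def2-TZVP//B3LYP-D3(BJ)/def2-SVP in the gas phase, in electronic energy, above the reactant at its lowest located minimum. The fourth leaves the chemist with a barrier of 23.9 kcal/mol at M06-2X/6-31G(d)//B3LYP-D3(BJ)/def2-SVP in the gas phase, in electronic energy, above the reactant at its lowest located minimum.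

That leaves the two ends of the step, with the alkene and the selenium product apart from each other and set against the starting selenoxide. What does the calculation make of that difference? The optimisation level gives a 1.4 kcal/mol reaction energy at B3LYP-D3(BJ)/def2-SVP in the gas phase, in electronic energy, between the separate, relaxed molecules of the two sides. The first single point gives a 4.6 kcal/mol reaction energy at PBE0-D3(BJ)/def2-SVP//B3LYP-D3(BJ)/def2-SVP in the gas phase, in electronic energy, between the separate, relaxed molecules of the two sides. From the second comes a 0.9 kcal/mol reaction energy at ωB97X-D/def2-SVP//B3LYP-D3(BJ)/def2-SVP in the gas phase, in electronic energy, between the separate, relaxed molecules of the two sides. The third yields a 0.8 kcal/mol reaction energy at ωB97M-V/def2-TZVP//B3LYP-D3(BJ)/def2-SVP in the gas phase, in electronic energy, between the separate, relaxed molecules of the two sides. The fourth closes the series with a 1.1 kcal/mol reaction energy at M06-2X/6-31G(d)//B3LYP-D3(BJ)/def2-SVP in the gas phase, in electronic energy, between the separate, relaxed molecules of the two sides.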